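Question: how does `CC12CC1C(=O)N2` come apart into `CC1=CC1` and `N=C=O`, what does the transition state look like, and how high is the climb to it?

The forecaster could see the drawn structures, the list of bonds that change, and the method that was going to be applied. It could see no energy, no length and no bond order from the calculation. The labelled reaction is `C[C:3]12C[CH:8]1[C:2](=O)[NH:1]2>>C[C:3]1=[CH:8]C1.O=[C:2]=[NH:1]`. In the reactant a four-membered lactam ring shares the edge C3-C8 with a three-membered carbon ring, and C3 also carries a methyl group. Two ring bonds are at stake: C8-C2 breaks and C3-N1 breaks. No bond forms. What is left of the lactam ring is divided between the two fragments: C3 and C8 stay in the small carbon ring, N1 and C2 leave with the oxygen atom.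

The forecaster reasoned that the tension of the two fused small rings should push the barrier down. It thought that the equally tense hydrocarbon product would take back part of that help. It also argued that a thermal four-centre fragmentation should be costly by nature, and that the molecule would escape by making its two cleavages unequal. Weighing these, the forecaster expected a barrier of middling height for a thermal reaction.

On the geometry, the forecaster reasoned that positive character would be better placed on C3, since C3 is fully substituted and bears the methyl group. It expected nitrogen to keep its electrons while C2 would take on the character of the leaving fragment. It thought that an early cleavage at C8 would leave negative charge there with nothing to carry it. The forecaster concluded that C3-N1 should be clearly stretched at the saddle point, and that C8-C2 should be only moderately stretched. As to position, the forecaster argued that the new double bond and the cumulated bonds of the leaving fragment would already have to be partly present, and its guess was a central transition state.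

Now the calculation, starting with geometry. The reacting atoms form a ring of four at the saddle point. The optimised reactant has C8-C2 measuring 1.52 Å at the reactant end of the path and C3-N1 measuring 1.47 Å. At the top of the path the carbon-carbon bond to the carbonyl group appears as C8-C2 measuring 1.72 Å at the transition state. On this distance, the forecast of 1.90 Å for C8-C2 is 0.18 Å longer than the calculated value. The carbon-nitrogen bond is found as C3-N1 measuring 2.53 Å. The forecast of 2.20 Å for C3-N1 is 0.33 Å shorter than the calculated value.

How far has each bond come? For what follows, by bond order is meant the Wiberg bond order in the IAO basis, by charge the IAO charge, at B3LYP-D3(BJ)/def2-SVP. Counted that way, C3-N1 has made 84% of its change in bond order at the transition state, while C8-C2 has made 36% of its change in bond order. The bonds that stay in the fragments show a C3-C8 bond order of 1.26 and an N1-C2 bond order of 1.55. The measure of evenness is a synchronicity of 0.59 at the transition state. For the pair of cleavages, the two breaking bonds have made 60% of their change in bond order on average at the transition state. Regarding where on the path the saddle point lies, the blind forecast that the transition state would be central holds: this is a central transition state.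

What remains is the energy. The convention is this: the level is ωB97M-V/def2-TZVP//B3LYP-D3(BJ)/def2-SVP in the gas phase and the energies are given in electronic energy, unless something else is named; a barrier is counted from the minimum at the reactant end of the path. The products end of the path is reached with a 26.9 kcal/mol reaction energy in electronic energy between the minima at the two ends of the path at ωB97M-V/def2-TZVP//B3LYP-D3(BJ)/def2-SVP in the gas phase. With three functionals on one geometry, the barrier in electronic energy above the minimum at the reactant end of the path in the gas phase, always with the saddle point and the minima on both sides as optimised at B3LYP-D3(BJ)/def2-SVP, comes to 57.8 kcal/mol at B3LYP-D3(BJ)/def2-SVP, 60.7 kcal/mol at M06-2X/def2-TZVP and 61.5 kcal/mol at ωB97M-V/def2-TZVP. Against that final figure, the blind forecast of 34.0 kcal/mol for the barrier in electronic energy above the minimum at the reactant end of the path at ωB97M-V/def2-TZVP//B3LYP-D3(BJ)/def2-SVP in the gas phase lies 27.5 kcal/mol under the calculated value.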